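A: Two bonds have to break in `C[C@@H:4]1[N:1]=[N:8][CH2:7][CH:6]=[C:9]1Oc1ccccc1>>C/[CH:4]=[C:9](\Oc1ccccc1)[CH:6]=[CH2:7].[N:1]#[N:8]`: C4-N1 and C7-N8.

B: And what forms? I count no new connection between atoms.

A: Nothing forms as drawn: no pair of atoms that is unbonded in the ring is bonded in the products.

B: Then where do the bonds go? Read the ring for me.

A: The drawn ring has six atoms. C4 carries the methyl group and one hydrogen, N1 and N8 are joined by a double bond, C7 is a methylene carbon, C6 carries one hydrogen, and C9 carries the phenoxy group and is doubly bonded to C6.

B: So cutting C4-N1 and C7-N8 leaves N1 and N8 joined only to each other.

A: Yes, and they leave as `[N:1]#[N:8]`, with N8-N1 drawn triple.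

B: And the four carbons?

A: C4-C9 rises to a double bond, C6-C7 rises to a double bond, and C9-C6 drops to a single bond. That chain of four carbons is the diene `[CH2:7]=[CH:6]/[C:9](=[CH:4]/C)Oc1ccccc1`, with C4 and C7 at its ends and C9 and C6 inside it.

B: Do the two substituents take part?

A: The phenoxy oxygen stays bonded to C9 on both sides of the arrow, and the methyl group stays on C4. C4 is a stereocentre in the ring and a doubly bonded carbon in the diene.

B: Do both carbon-nitrogen bonds go in one step?

A: In this calculation C4-N1 and C7-N8 both break in the same step, which runs from the ring to the two products over one saddle point.

B: How high is that saddle point, then?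

A: No structure was relaxed in a solvent: each number there rests on single points at the gas-phase geometries and is set against the gas phase; energies are electronic, at B3LYP-D3(BJ)/def2-SVP, the barrier counted from the minimum at the reactant end of the path; 0.5 kcal/mol or less counts as about the same. For this step, the calculation finds a barrier of 7.9 kcal/mol in the gas phase.

B: For acetonitrile, the conductor-like model raises the barrier by 1.6 kcal/mol; SMD raises it by 2.1 kcal/mol.

A: For toluene, the conductor-like model raises the barrier by 0.9 kcal/mol; SMD raises it by 1.1 kcal/mol.

B: Acetonitrile leaves the barrier 0.7 kcal/mol above where toluene leaves it, both in the conductor-like model.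

A: Charges are IAO charges. The labelled atoms are, as drawn, the ring atoms C4, N1, N8, C7, C6 and C9: C4-N1 and C7-N8 break, C4-C9 and C6-C7 rise to double bonds, C9-C6 drops to a single bond, and N8-N1 is drawn triple in the product. Signs aside, the labelled atoms bear about as much charge at the transition state as at the reactant end of the path.

B: Take 100 steps computed alike whose labelled atoms bear about as much charge, signs aside, at the transition state: acetonitrile in the conductor-like model lowers the barrier in 51 of them, leaves it about the same in 33 and raises it in 16; this step is among the 16 with the higher barrier; in SMD acetonitrile raises this step's barrier.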